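Which groups sit at the reacting atoms can be read off the drawing: `COC[C:9]1=[CH:2][C@@:3]2(C)[N:4]=[N:6][C@@H:5]1[N:1]=[N:7]2>>COC[c:9]1[cH:5][n:6][n:4][c:3](C)[cH:2]1.[N:1]#[N:7]`.

The step drawn here, read from left to right, is a retro-Diels-Alder loss of dinitrogen from the bicyclic adduct of an azine and an alkyne.

What sits at the two carbons that part from nitrogen? C3 carries a methyl group and C5 a hydrogen atom. Next to C3 stands C2, with a hydrogen atom of its own; next to C5 stands C9, with the methoxymethyl group. C2 and C9 share a double bond as drawn.

What is the molecule on the left? It is a bicycle with C3 and C5 as its bridgeheads, both drawn as stereocentres. Three bridges of two atoms each join them: C2 and C9, N4 and N6, N1 and N7. Each bridge has a double bond between its two atoms.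

What stands on the right? Two separate molecules. One is dinitrogen, made of N1 and N7. The other is a pyridazine, whose six-membered ring is made up of the two remaining bridges and the two former bridgeheads.

Which bonds are gone, and which are new? C3-N7 breaks and N1-C5 breaks, and these two bonds are what tied the N1 and N7 bridge to the bicycle. No pair of atoms that stood apart in the reactant is bonded on the right. N7-N1, a double bond on the left, is drawn as the triple bond of dinitrogen. The double bonds N6-N4 and C2-C9 and the single bonds C3-N4, C3-C2, C5-N6 and C5-C9 of the reactant are drawn on the right as bonds of one kind, those of the pyridazine ring.

Throughout this class one molecule becomes two; a reaction energy here is the product side's energy less the reactant side's, taken between the separate, relaxed molecules of the two sides; energies, geometries and harmonic frequencies alike come from B3LYP-D3(BJ)/def2-SVP, gas phase; free energies are for ideal gases at 298.15 K, each species at 1 atm.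

In electronic energy the reaction energy is -58.2 kcal/mol, in free energy -72.4 kcal/mol: this step's correction comes to -14.2 kcal/mol.

One molecule ends as two, so vibration has turned into free motion: the entropy term alone comes to -13.1 kcal/mol; zero-point energy and thermal enthalpy make up the other -1.1 kcal/mol of the correction.

Class aside, over 8,144 computed steps in which one molecule becomes two, none larger than 24 non-hydrogen atoms, the corrections have their median at -15.1 kcal/mol; -17.1 kcal/mol to -13.3 kcal/mol holds four in five; without a class to go by, the estimate is the electronic reaction energy less 15.1 kcal/mol, give or take 2.0 kcal/mol. The margin is too narrow for some kinds of splitting, though, which take off about 18 kcal/mol.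

Within the class, over 44 counted steps, the correction has its median at -13.4 kcal/mol; -14.2 kcal/mol to -13.1 kcal/mol holds four of five; this step lies at the lower end of that range.

With the class known, take 13.4 kcal/mol off a further step's electronic reaction energy to get the one in free energy, with a margin of 0.8 kcal/mol (how far that range reaches from its median); neither margin says how accurate a reaction energy is at this level: each measures the spread of the correction.

This step by the coarser rule: -73.3 kcal/mol, against -72.4 kcal/mol from the calculation, a gap of 0.9 kcal/mol, inside that rule's margin of 2.0 kcal/mol.

With the class's median instead, -58.2 kcal/mol less 13.4 kcal/mol makes -71.6 kcal/mol, 0.8 kcal/mol away from the computed -72.4 kcal/mol, inside the class's margin of 0.8 kcal/mol; here the class's rule comes nearer.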